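Which bonds change in this step, and how far does its barrier depend on the kind of calculation behind it?

Let us start with the bonds to be made and broken, read off the labelled reaction: `C[S:9]C(F)(F)F.C1CC1[C:4](=[O:6])[O:5][OH:7]>>C[S@@:9](C(F)(F)F)=[O:7].C1CC1[C:4]([OH:6])=[O:5]`. As drawn, from left to right, this step is an oxidation of a sulfide or thiophene at sulfur by a peracid. Two bonds must form, S9-O7 and H7-O6, and two must break, O7-H7 and O7-O5. Two further bonds change their order: O5-C4 rises to a double bond, and C4-O6 drops to a single bond.

Now take each molecule in turn. The sulfide `C[S:9]C(F)(F)F` has S9 between two carbon groups, a methyl group and a trifluoromethyl group, and S9 bears no oxygen at the start. The peracid `[O:6]=[C:4]([O:5][OH:7])C1CC1` holds a chain of atoms running from C4 through O5 and O7 to H7. C4 carries a three-membered carbon ring, a double bond to O6 and a single bond to O5. O5 is joined to O7, and O7 bears H7, the one hydrogen that takes part in the step.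

Look closely at O7. Both of the bonds it has in the peracid break, and its new bond is to S9. H7 stays on oxygen, changing from O7 to O6, the atom that starts out doubly bound to C4.

What is new in the products? S9 now bears O7 as a doubly bound oxygen, drawn as a sulfoxide with one defined configuration at S9. C4 now bears O5 by a double bond and O6 as a hydroxyl oxygen carrying the former H7, which makes a carboxylic acid. The three-membered ring on C4 and the two carbon groups on S9 are drawn unchanged on both sides.

Gas phase, electronic energies, barriers from the separated molecules; the geometries come from B3LYP-D3(BJ)/def2-SVP. This step's barrier is 26.0 kcal/mol at M06-2X/def2-TZVP and 23.1 kcal/mol at ωB97M-V/def2-TZVP: it moves by -2.9 kcal/mol. In its class, 68 steps computed alike, the same change comes to -3.1 kcal/mol in the median and to between -3.6 kcal/mol and -2.9 kcal/mol in eight of ten: this step lies at the upper edge of that span. The barrier at M06-2X/def2-TZVP with the class's median added came within 0.5 kcal/mol of the barrier at ωB97M-V/def2-TZVP in eight of ten or more of these steps: allow for as much on a next step of the class. For this step too the sum came within the allowance: 22.9 kcal/mol, 0.2 kcal/mol from its barrier at ωB97M-V/def2-TZVP; with nothing added the two barriers lie 2.9 kcal/mol apart; this step is one of the 68 steps counted.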